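What sits on the reacting atoms? Start with the two molecules as drawn, `Br[C:5]#[N+:4][O-:3]` and `CCO[C:2](C)=[CH2:7]`. Bromine sits on C5, C5 is triple-bonded to N4, and N4 carries O3, with formal charges on N4 and O3. The other molecule has an ethoxy group and a methyl group on C2, and C2 is double-bonded to C7, a methylene end.

What has to be known next is which atom meets which. The two ends of the bromine-bearing molecule, C5 and O3, can meet the two carbons of the double bond in two ways. On the path named substituted carbon at carbon, `Br[C:5]#[N+:4][O-:3].CCO[C:2](C)=[CH2:7]>>CCO[C@@:2]1(C)[C:5](Br)=[N:4][O:3][CH2:7]1`, C5-C2 and O3-C7 form. On the path named substituted carbon at oxygen, `Br[C:5]#[N+:4][O-:3].CCO[C:2](C)=[CH2:7]>>CCO[C@@:2]1(C)[O:3][N:4]=[C:5](Br)[CH2:7]1`, C5-C7 and O3-C2 form. On both, C2-C7 drops to a single bond and C5-N4 drops to a double bond. At the transition state of each path the reacting atoms form a ring of five atoms. The products differ in what C2 is bonded to: C5 in `CCO[C@:2]1(C)[CH2:7][O:3][N:4]=[C:5]1Br`, O3 in `CCO[C@]1(C)CC(Br)=NO1`.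

Ahead of any number, what could be expected from these groups? The forecaster reasoned that the bromine would sharpen the electrophilic character of C5. It reasoned that the ethoxy and methyl groups would push electron density onto C7 and let C2 bear positive charge. The forecaster argued that the main bond-forming contact should join C7 to C5, and that O3 would close onto C2. The forecaster expected that the substituted carbon at oxygen path would have the lower barrier, and that the rival transition state would lie noticeably above it.

What follows is electronic energy at ωB97M-V/def2-TZVP on geometries from B3LYP-D3(BJ)/def2-SVP in the gas phase, with each barrier counted from the separated molecules, wherever nothing else is named. The blind forecast that the substituted carbon at oxygen path would have the lower barrier holds: the barrier in electronic energy above the separated molecules at ωB97M-V/def2-TZVP//B3LYP-D3(BJ)/def2-SVP in the gas phase on the substituted carbon at oxygen path, 11.6 kcal/mol, is lower than that on the substituted carbon at carbon path, 17.0 kcal/mol. As for the size of the gap, the blind forecast of 4.5 kcal/mol for the gap by which the substituted carbon at oxygen path would lie below the other, both barriers taken in electronic energy above the separated molecules at ωB97M-V/def2-TZVP//B3LYP-D3(BJ)/def2-SVP in the gas phase, came out 0.9 kcal/mol too small, which counts as a hit.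

Where does that leave the fork? The barrier in electronic energy above the separated molecules at ωB97M-V/def2-TZVP//B3LYP-D3(BJ)/def2-SVP in the gas phase of the substituted carbon at oxygen path lies 5.4 kcal/mol below that of the substituted carbon at carbon path. The substituted carbon at oxygen path is favoured over the substituted carbon at carbon path, of the paths computed. A second pair of barriers belongs here: the barrier in electronic energy above the separated molecules at B3LYP-D3(BJ)/def2-SVP in the gas phase on the substituted carbon at oxygen path, 5.5 kcal/mol, is lower than that on the substituted carbon at carbon path, 10.6 kcal/mol. And the end of the path, the two products? The reaction energy in electronic energy between the separate, relaxed molecules of the two sides at ωB97M-V/def2-TZVP//B3LYP-D3(BJ)/def2-SVP in the gas phase on the substituted carbon at oxygen path, -60.9 kcal/mol, is lower than that on the substituted carbon at carbon path, -51.9 kcal/mol.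

Next, the transition states themselves. What has to be known there is how far the forming bonds have come, how evenly, and where the charge sits. By bond order is meant the Wiberg bond order in the IAO basis, by charge the IAO charge, at B3LYP-D3(BJ)/def2-SVP. How far along are the two structures? The transition state is early in both paths. And the forming bonds? The mean share of their change in bond order that the two forming bonds have made at the transition state of the substituted carbon at oxygen path, 18%, is smaller than that at the transition state of the substituted carbon at carbon path, 27%. Do the two bonds of a path keep pace with each other? The synchronicity at the transition state of the substituted carbon at oxygen path, 0.63, is smaller than that at the transition state of the substituted carbon at carbon path, 0.96.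

Where does the charge sit? The bromine-bearing carbon is one place to look, and there the charge on C5 at the transition state of the substituted carbon at carbon path, -0.14 e, and that at the transition state of the substituted carbon at oxygen path, -0.12 e, are about the same. The carbons of the double bond come next. The calculation places C2 with a charge of 0.21 e at the transition state of the substituted carbon at carbon path and C7 with a charge of -0.32 e. For the other pairing it places C2 with a charge of 0.25 e at the transition state of the substituted carbon at oxygen path and C7 with a charge of -0.36 e. O3 remains, the other end of the bromine-bearing molecule: the charge on O3 at the transition state of the substituted carbon at oxygen path, -0.38 e, is more negative than that at the transition state of the substituted carbon at carbon path, -0.30 e.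

Does the charge on O3 go along with the barrier here?

In this pair the lower barrier in electronic energy above the separated molecules at ωB97M-V/def2-TZVP//B3LYP-D3(BJ)/def2-SVP in the gas phase goes with the more negative charge on O3 at the transition state.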